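`C/[N:7]=[N+:2](\C)[N-:5]C(=O)C(F)(F)F.C[C:9](CC#N)=[CH2:1]>>C[N:7]1[N:2](C)[N:5](C(=O)C(F)(F)F)[CH2:1][C@:9]1(C)CC#N`

`C/[N:7]=[N+:2](\C)[N-:5]C(=O)C(F)(F)F.CO[C:9](C)=[CH2:1]>>CO[C@@:9]1(C)[N:7](C)[N:2](C)[N:5](C(=O)C(F)(F)F)[CH2:1]1`

One class holds both reactions shown: taken from left to right as drawn, either one is a 1,3-dipolar cycloaddition of an azimine to an alkene.

Common to both reactions is the azimine on the left-hand side, a chain of three nitrogen atoms. N7 carries a methyl group and is double-bonded to N2; N2 carries a second methyl group and the formal positive charge; N5, single-bonded to N2, carries the formal negative charge and the trifluoroacetyl group. Its partner in each case is an alkene with a methylene end, C1, double-bonded to C9, and C9 also bears a methyl group. The right-hand side of each reaction is one molecule, a saturated five-membered ring in which N7, N2, N5, C1 and C9 are joined in that sequence and closed by a bond from C9 to N7. That molecule has two bonds that the left-hand side lacks: N7-C9 and N5-C1. N7-N2 drops to a single bond, and C9-C1 drops to a single bond; no bond breaks outright. N2 and N5 carry no formal charge on the right-hand side. The one group that is changed stands on C9, an atom whose bonds change, and it sits directly on that atom on both sides: at an alkene carbon on the left, at a ring carbon bonded to N7 and C1 on the right. In the cyanomethyl member it is a cyanomethyl group, joined through its methylene carbon, which bears the cyano group. In the methoxy member it is a methoxy group, joined through its oxygen, which bears a methyl group.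

Either member's reaction energy is a difference between the separate, relaxed molecules of the two sides: right-hand side less left-hand side; what is compared throughout is the electronic reaction energy at B3LYP-D3(BJ)/def2-SVP; reaction energies are ranked with their signs, the more negative being the lower, and not ranked at 1.0 kcal/mol or less apart; structures are not part of the comparison: reactants and products are the gas-phase ones in both media.

The reaction energies in the gas phase are -41.8 kcal/mol (the cyanomethyl member) and -43.3 kcal/mol (the methoxy member): the methoxy member is lower in reaction energy by 1.5 kcal/mol.

In a conductor-like polarizable continuum model of acetonitrile, -35.9 kcal/mol is computed as the reaction energy of the cyanomethyl member, -35.4 kcal/mol as that of the methoxy member: a difference of 0.5 kcal/mol, too close to call.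

On paper, the methoxy member's reaction forwards and the cyanomethyl member's backwards add up to an exchange, whose energy is the methoxy member's reaction energy less the cyanomethyl member's.

Putting the conductor-like model of acetonitrile in place of the gas phase shifts the cyanomethyl member's reaction energy by +5.9 kcal/mol and the methoxy member's by +7.9 kcal/mol: the difference goes from -1.5 kcal/mol to +0.5 kcal/mol, a change of 2.0 kcal/mol.

Within the class (289 counted pairs from 214 reactions), by size, reaction energies shift by 6.1 kcal/mol in the median and differences change by 1.0 kcal/mol; eight in ten differences change by no more than 1.7 kcal/mol; a lower member can be named in the gas phase in 224 pairs: in the conductor-like model of acetonitrile the same member is lower in 193, the other in 1, and the call is too close in 30; that count includes this pair.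

On a further pair from this class, the difference in the conductor-like model of acetonitrile can be put equal to the one in the gas phase, a rule that is off by 1.7 kcal/mol or less eight times out of ten; the lower member stays the lower in 193 of 224 pairs that can be ranked; the 1.0 kcal/mol of a difference compares with 6.1 kcal/mol for a reaction energy on its own: at least double; the 1.7 kcal/mol reflects how the differences scatter, not how accurate the continuum model is.

This pair's own difference changes by 2.0 kcal/mol between the two settings, outside the rule's 1.7 kcal/mol; the ranking that can be given in the gas phase, with the methoxy member lower, is too close to call in the conductor-like model of acetonitrile.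

How often such an estimate holds was counted on some computed cases of the class; for further cases it may hold less often.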